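Question: in the step `C[CH2:2][OH:3].C=[CH:5][O:6]N>>C[CH2:2][O:6]N.C=[CH:5][OH:3]`, which bonds change, in what sequence do they change, and how high is the barrier?

At the reactant end of the path stand `C[CH2:2][OH:3]` and `C=[CH:5][O:6]N`. O3 is bonded to C2, which also carries a methyl group. O6 is bonded to C5 and to the nitrogen of an amino group, and C5 is joined by a double bond to a methylene end. Both molecules are neutral as drawn. Reading the two sides of the reaction against each other, the two oxygens trade carbons: C2-O6 forms, O3-C5 forms, C2-O3 breaks and C5-O6 breaks. O6 keeps its nitrogen, O3 keeps its hydrogen, the methyl group stays on C2, and the double bond at C5 stands on both sides as drawn. The reacting atoms C2, O3, C5 and O6 form a ring of four atoms at the transition state.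

As for the measures of bonding, the bond orders are of Wiberg's kind, in the IAO basis and the charges are IAO charges. For the energies, barriers are counted from the complex of the two partners; unless something else is named they are given in electronic energy, in the gas phase, at B3LYP-D3(BJ)/def2-SVP.

Look now at O3 and C5, and at the bonds around them. In the calculation, at 51% of the stretch of the path in which the bonds change the electronic energy at B3LYP-D3(BJ)/def2-SVP in the gas phase is 89.2 kcal/mol above the complex of the two partners, with C2-O6 at 2.34 Å (bond order 0.22), O3-C5 at 1.43 Å (0.90), C2-O3 at 1.87 Å (0.47), C5-O6 at 2.00 Å (0.31). Where does the transition state lie on the path? The transition state comes at 53% of the stretch of the path in which the bonds change. How high is the barrier there? The calculation gives an 89.4 kcal/mol barrier in electronic energy above the complex of the two partners at B3LYP-D3(BJ)/def2-SVP in the gas phase. Beside it stands a 95.4 kcal/mol barrier in electronic energy above the complex of the two partners at ωB97M-V/def2-TZVP//B3LYP-D3(BJ)/def2-SVP in the gas phase.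

How far have the bond changes come at this saddle point? Judged by how far the bond changes have come at the transition state, 61% on average (under 40% early, over 60% late), the transition state is late; the per cent of the stretch says where it lies on the way, which is another measure. Which of the two new bonds has come further there? At the transition state, C2-O6 is less advanced than O3-C5. And which of the two bonds at C2? At the transition state, C2-O3 is further along than C2-O6.

Do the four bonds change together or one after the other? Along the path O3-C5 changes before C2-O3, and along the path C2-O3 changes before C2-O6. Along the path C5-O6 changes before C2-O6. Along the path the bonds change in one stage.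

The pair to look at next is C2 and O6. At 99% of the stretch of the path in which the bonds change the electronic energy at B3LYP-D3(BJ)/def2-SVP in the gas phase is 33.7 kcal/mol above the complex of the two partners, with C2-O6 at 1.71 Å (bond order 0.85), O3-C5 at 1.35 Å (1.07), C2-O3 at 2.48 Å (0.02), C5-O6 at 2.31 Å (0.07). The point at 99% of that stretch is not the path's end: its energy stands 34.6 kcal/mol above the minimum at the product end of the path. The calculation finds a reaction energy in electronic energy between the minima at the two ends of the path at B3LYP-D3(BJ)/def2-SVP in the gas phase that comes to -0.9 kcal/mol.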